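`CC(N)[NH:4][CH3:6].[NH:9]=[CH2:5]`

Which ring of atoms carries the bond changes? At the saddle point the reacting atoms N4, C5, N9 and C6 form a ring of four atoms, and the reaction as drawn holds them all: `CC(N)[NH:4][CH3:6].[NH:9]=[CH2:5]>>CC(N)[NH:4][CH2:5][NH:9][CH3:6]`. The bonds that change in this step: two carbon-nitrogen bonds form, a carbon-nitrogen bond breaks and a carbon-nitrogen double bond becomes a single bond; the members of its class, steps that start from two molecules, drawn from a public data set and recomputed here, share this pattern. The class takes in which changing bonds share an atom and leaves out all else in a structure; in size the members go up to 10 non-hydrogen atoms.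

What are the two molecules? The first, `[CH3:6][NH:4]C(C)N`, is a diamine: a central carbon bears a methyl group, a primary amino group and the secondary nitrogen N4. N4 carries one hydrogen and the methyl carbon C6, which bears three hydrogens. The second, `[CH2:5]=[NH:9]`, is methanimine: C5 bears two hydrogens and is doubly bonded to N9, which bears one hydrogen.

Which bonds change between these atoms? C6-N4 breaks, and the methyl carbon parts from the diamine. C6-N9 forms, a new bond from that methyl carbon to the imine nitrogen. C5-N4 forms, joining the imine carbon to the nitrogen of the diamine. C5-N9 drops to a single bond.

What is new in the product? In `[CH3:6][NH:9][CH2:5][NH:4]C(C)N` C5 is a methylene carbon between N4 and N9, and N9 bears the methyl carbon C6; each of these two nitrogens bears one hydrogen.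

In this class two molecules meet at the saddle point; level, geometries and harmonic frequencies: B3LYP-D3(BJ)/def2-SVP, gas phase; both barriers count from the separated molecules. At absolute zero the vibrations still hold energy, the zero-point energy; its change up to the saddle point corrects the electronic barrier. This step's barrier: 67.9 kcal/mol in electronic energy, 68.6 kcal/mol with zero-point energy; the correction is +0.7 kcal/mol. In the 102 steps counted for this class the median correction is +1.2 kcal/mol, four in five from +0.1 kcal/mol to +1.9 kcal/mol; this step's correction lies inside that range. To estimate a further step of this class, add 1.2 kcal/mol to its electronic barrier and expect to be within 1.1 kcal/mol, as for at least four in five counted steps. This step's own sum, 69.1 kcal/mol, misses the computed 68.6 kcal/mol by 0.5 kcal/mol: inside the margin.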